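What has to happen for `C[C:9](=[O:8])[N-:3][N+:4]#[C:2]c1cccc(F)c1>>C[c:9]1[o:8][c:2](-c2cccc(F)c2)[n:4][n:3]1` to go from left to right, and how high is the barrier?

Let us start with the bonds. C2-O8 has to form, and it is the one new bond in the drawing; no bond has to break outright. The drawing also redistributes bond orders along the chain. C2-N4 drops to a double bond. C9-O8 drops to a single bond. N3-C9 rises to a double bond.

As drawn, from left to right, this step is a ring closure of an N-acyl nitrile imine to a 1,3,4-oxadiazole.

Now look at what sits on these atoms. C2 carries the fluorophenyl ring. C9 carries the methyl group, and O8 is its carbonyl oxygen. N3 bears the formal negative charge and N4 the formal positive charge. The product holds a five-membered ring.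

With that in mind, turn to the transition state. How long is C2-O8 there? The optimised structure, with a single imaginary frequency of 204i cm-1, has C2-O8 measuring 2.33 Å at the transition state. The finished ring has C2-O8 measuring 1.36 Å at the product end of the path.

Distance is one measure of progress, and bond order is another. Bond orders are Wiberg bond orders in the IAO basis and charges are IAO charges, at B3LYP-D3(BJ)/def2-SVP. How far has the new bond come, and where do the other bonds stand? C2-O8 stands at 16% of its change in bond order at the transition state, with a C2-O8 bond order of 0.21. The bonds that change order stand at a C2-N4 bond order of 2.21, a C9-O8 bond order of 1.63 and an N3-C9 bond order of 1.21.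

Where does that place the saddle point between reactant and product? The transition state is early. Does anything lie between the two ends? The path has a single stage.

What about the charge on the two atoms that are closing? For the oxygen, the calculation has -0.47 e on O8 at the reactant end of the path and -0.47 e on O8 at the transition state. For the carbon, it has 0.09 e on C2 at the reactant end of the path and 0.18 e on C2 at the transition state.

That leaves your second question: how high is the climb, and where does the step end? What follows is electronic energy at ωB97M-V/def2-TZVP on geometries from B3LYP-D3(BJ)/def2-SVP in the gas phase wherever nothing else is named, with each barrier counted from the minimum at the reactant end of the path. Crossing the saddle point costs a barrier in electronic energy above the minimum at the reactant end of the path at ωB97M-V/def2-TZVP//B3LYP-D3(BJ)/def2-SVP in the gas phase that comes to 4.3 kcal/mol. The step ends with a -42.7 kcal/mol reaction energy in electronic energy between the minima at the two ends of the path at ωB97M-V/def2-TZVP//B3LYP-D3(BJ)/def2-SVP in the gas phase.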